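Notes to self on this step, `[H]/N=[C:8](\ON)[C:4](=[O:7])[NH:2]O>>[O+:7]#[C-:4].[H]/N=[C:8](\ON)[NH:2]O`. Reading the drawn reactant `[H]/N=[C:8](\ON)[C:4](=[O:7])[NH:2]O`: C4 is a carbonyl carbon, double-bonded to O7 and bonded to both N2 and C8. N2 carries one hydrogen and a hydroxyl group. C8 carries an imino nitrogen by a double bond and an oxygen that bears an amino group. In the products, C4 and O7 are carbon monoxide, `[C-:4]#[O+:7]`, and N2 sits directly on C8 in `[H]/N=[C:8](/[NH:2]O)ON`. So N2-C8 forms, C4-C8 breaks and N2-C4 breaks. The three atoms N2, C4 and C8 make a three-membered ring at the saddle point.

What would one guess from the structures alone? The forecaster reasoned that the carbon monoxide unit should have pulled away from C8 for the carbonyl to tighten, so it expected C4-C8 to be well stretched. It expected N2-C8 to be still forming and somewhat the shorter of the two. The forecaster judged that the breaking of C4-C8 would be further advanced than the making of N2-C8. On the barrier, the forecaster thought that the groups on C8 would make it reluctant to take on another nitrogen, and that the hydroxyl group would weaken the lone pair on N2. It also expected the carbon monoxide product to give a pull, and a three-centre migration with loss of a neutral fragment to be a costly motion.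

The energies are electronic energies at B3LYP-D3/TZVP in the gas phase, each side as the set optimised it, each molecule on its own: the energies and the saddle point come from the RGD1 data set, which assigned the saddle point to this reaction with a trained classifier and reports no path followed from it at a DFT level. Ours are the bond orders (Wiberg, IAO basis) and the IAO charges, at B3LYP-D3(BJ)/def2-SVP on the set's geometries.

Now the geometry of the three-membered ring. The calculation gives 1.65 Å for N2-C8 and 1.55 Å for C4-C8 and 1.68 Å for N2-C4 at the transition state. On the forming bond: the forecast of 1.95 Å for N2-C8 was 0.30 Å too long. On the carbon-carbon bond: the forecast of 2.05 Å for C4-C8 was 0.50 Å too long.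

How far has each bond come? In shares of bond order, N2-C8 has made 57% of its change in bond order, and C4-C8 has made 13% of its change in bond order. On these two bonds: the blind forecast that C4-C8 would be further along than N2-C8 at the transition state does not hold: at the transition state, N2-C8 is further along than C4-C8. For the third bond, N2-C4 has made 49% of its change in bond order at the transition state, and at the transition state, C4-C8 is less advanced than N2-C4. The carbonyl question is answered by C4-O7 with a bond order of 2.03 at the transition state. Over the whole ring, on average the three forming and breaking bonds stand at 40% of their change in bond order, and this is an early transition state.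

How high is the climb? The calculation gives a barrier above the reactant that comes to 74.5 kcal/mol. On that height: the blind forecast of 47.0 kcal/mol for the barrier was 27.5 kcal/mol too low. Comparing the two sides, the calculation gives a 10.4 kcal/mol reaction energy. For the back reaction it gives a reverse barrier above the separate products that comes to 64.0 kcal/mol.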